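In `CC(C)[C:1]1=[CH:5][CH:4]=[CH:6][C@H:8]1[B:3](C)C>>CC(C)[C:1]1=[CH:8][C@H:6]([B:3](C)C)[CH:4]=[CH:5]1`, the groups at the reacting atoms can be read off directly: C8 bears the boron atom B3 and one hydrogen, B3 bears two methyl groups, and C1, a ring neighbour of C8, bears an isopropyl group. As drawn, from left to right, this step is a [1,5]-sigmatropic shift of a boryl group around a cyclopentadiene ring. The reactant is a cyclopentadiene whose five-membered carbon ring runs C1, C5, C4, C6, C8 and back to C1. C8 is its one saturated ring carbon. The ring double bonds are C5-C1 and C6-C4, joined through the single bond C4-C5. C5, C4 and C6 each bear one hydrogen, and C1 bears none. B3 is three-coordinate in the reactant, bonded to C8 and to the two methyl carbons. C6 is the other ring neighbour of C8, and this is the carbon that receives boron: B3-C8 breaks and B3-C6 forms. Four ring bonds change in order in the same step: C8-C1 rises to a double bond, C4-C5 rises to a double bond, C6-C4 drops to a single bond and C5-C1 drops to a single bond. The connectivity of the five ring carbons stays as it was, and the two methyl groups stay on B3 and the isopropyl group on C1. New in the product is a saturated ring carbon at C6, bearing B3 and one hydrogen, with C8, now bearing one hydrogen alone, standing between it and C1.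

Gas phase, electronic energies, barriers from the reactant at its lowest located minimum; the geometries come from B3LYP-D3(BJ)/def2-SVP. Between B3LYP-D3(BJ)/def2-SVP and B3LYP-D3(BJ)/def2-TZVP this step's barrier moves by +0.8 kcal/mol: from 3.6 kcal/mol to 4.4 kcal/mol. The class's own record, 38 steps computed alike: a median move of +0.7 kcal/mol, eight of ten from +0.3 kcal/mol to +0.9 kcal/mol: this step lies inside that span. A next step of this class computed alike: its barrier at B3LYP-D3(BJ)/def2-SVP plus the class's median, give or take 0.4 kcal/mol, is what to expect at B3LYP-D3(BJ)/def2-TZVP: it held in eight of ten or more of these steps. For this step too the sum came within the allowance: 4.3 kcal/mol, 0.1 kcal/mol from its barrier at B3LYP-D3(BJ)/def2-TZVP; without the median added the miss is 0.8 kcal/mol; this step is one of the 38 steps counted.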